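`C[C:9]1=[CH:2][CH2:6][S:5](=O)(=O)[C@H:8]1C`

Let us start with what sits where on the board. The ring has five atoms: C9, C2, C6, S5 and C8. S5 carries two oxygens and has two carbon neighbours, C6 and C8. C6 is a plain methylene with two hydrogens and no other substituent. C8 carries one hydrogen and a methyl group, and it is drawn as a stereocentre. Next to C8 stands C9, which carries a methyl group of its own. C9 is double-bonded to C2, a carbon with a single hydrogen, and C2 closes the ring by way of C6. So the two carbons bound to sulfur differ by one methyl group. Here is the step as drawn, labels included: `C[C:9]1=[CH:2][CH2:6][S:5](=O)(=O)[C@H:8]1C>>C/[C:9]([CH:2]=[CH2:6])=[CH:8]/C.O=[S:5]=O`.

The step drawn here, read from left to right, is a cheletropic loss of sulfur dioxide from a 3-sulfolene to a diene.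

Reading across the arrow, C6-S5 breaks and C8-S5 breaks. C6-C2 rises to a double bond, C9-C8 rises to a double bond, and C2-C9 drops to a single bond. The four carbons C6, C2, C9 and C8 stay linked as a chain, the two methyl groups stay on C9 and C8, and S5 leaves with both of its oxygens.

Now we hear out a forecaster who had only these structures to go on. The forecaster reasoned that both bonds to sulfur would break in one concerted motion with no intermediate. The forecaster argued that the two bonds would still differ. A methyl group on C8 should stabilise the partial radical or cationic character developing there, so C8-S5 would run ahead of C6-S5 along the path. The forecaster judged that the saddle point would be central, since the carbon-sulfur bonds would be stretched while the diene would not yet be fully conjugated. On the height, the forecaster reasoned that such a ring should need a hot thermal environment, and it thought that the two methyl groups should lower the barrier relative to the parent ring.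

Let us walk the path and see. What follows is electronic energy at B3LYP-D3(BJ)/def2-SVP in the gas phase wherever nothing else is named, with each barrier counted from the minimum at the reactant end of the path. Bond orders are Wiberg bond orders in the IAO basis.

Does the path pass through one saddle, or does it break into stages? The blind forecast that the path would run in one stage holds: the path runs in one stage.

The two bonds to sulfur are what we watch on the way up, so we mark them on the climb: at 26% of the stretch of the path in which the bonds change the electronic energy at B3LYP-D3(BJ)/def2-SVP in the gas phase is 17.3 kcal/mol above the minimum at the reactant end of the path, with C6-S5 at 2.17 Å (bond order 0.53), C8-S5 at 1.96 Å (0.64).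

Where on the path does the saddle stand? The transition state lies at 52% of the stretch of the path in which the bonds change. The blind forecast that the transition state would be central holds: judged by how far the bond changes have come, the transition state is central.

How high is that saddle? The climb comes out as a 23.7 kcal/mol barrier in electronic energy above the minimum at the reactant end of the path at B3LYP-D3(BJ)/def2-SVP in the gas phase. Beside it we set a 38.5 kcal/mol barrier in electronic energy above the minimum at the reactant end of the path at ωB97M-V/def2-TZVP//B3LYP-D3(BJ)/def2-SVP in the gas phase. For the height of the climb, the blind forecast of 33.0 kcal/mol for the barrier in electronic energy above the minimum at the reactant end of the path at B3LYP-D3(BJ)/def2-SVP in the gas phase came out 9.3 kcal/mol too high.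

Now the question of sequence: do the two bonds to sulfur change in concert, or one and then the other? We take each bond's midpoint in turn. C6-S5 reaches half of its change at 41% of the stretch of the path in which the bonds change, and C8-S5 reaches half of its change at 55% of that stretch. At the saddle we compare the two again. At the transition state, C6-S5 is further along than C8-S5. The blind forecast that C8-S5 would change before C6-S5 along the path has the numbers leaning against it: they put C6-S5 ahead, though not by enough on every measure for a firm call.

Past the saddle we mark the same two bonds again, with sulfur nearly out of our picture of the ring. Here the board shows at 97% of the stretch of the path in which the bonds change the electronic energy at B3LYP-D3(BJ)/def2-SVP in the gas phase is 12.7 kcal/mol above the minimum at the reactant end of the path, with C6-S5 at 2.91 Å (bond order 0.04), C8-S5 at 2.69 Å (0.10).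

The point at 97% of that stretch is not the path's end: its energy stands 9.4 kcal/mol above the minimum at the product end of the path. The calculation gives a reaction energy of 3.3 kcal/mol in electronic energy between the minima at the two ends of the path at B3LYP-D3(BJ)/def2-SVP in the gas phase. For steps of this kind the more reliable ωB97M-V/def2-TZVP puts the reaction energy about 13 kcal/mol higher than B3LYP-D3(BJ)/def2-SVP does, which would make it about +16 kcal/mol for this step.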